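Question: for the fragmentation `C=[C:6]([N:1]=[C:3](C)[CH3:4])[C:5](=O)O>>C=[C:6]=[N:1][C:3](C)=[CH2:4].O=[CH:5]O`, what would one forecast from the structures alone for the barrier, for the lengths of C5-H4 and C5-C6 at the saddle point and for the look of the transition state, and what does the calculation give?

The forecaster could see the drawn structures, the list of changing bonds, the method and the medium. It saw no energy, no length and no bond order from the calculation.

The structures themselves say this much. The reactant `C=[C:6]([N:1]=[C:3](C)[CH3:4])[C:5](=O)O` carries a carboxyl group, whose carbon is C5, on the alkene carbon C6. C6 is also bonded to the imine nitrogen N1. N1 is doubly bonded to C3, and C3 bears two methyl groups, one of which is C4 with the hydrogen H4. The products are `C=[C:6]=[N:1][C:3](=[CH2:4])C` and `O=[CH:5]O`. Between reactant and products, C4-H4 breaks, C5-C6 breaks and C5-H4 forms. The drawn double bond between N1 and C3 is found between C3 and C4 in the product, and C6 and N1 are drawn doubly bonded there. The reacting atoms H4, C4, C3, N1, C6 and C5 form a ring of six atoms at the transition state.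

Now the forecast. The forecaster reasoned that delivery of a hydrogen to the carbon of a carboxyl group is an unusual demand. It argued that this carbon would have no orbital ready to take up H4 until its bond to C6 was already substantially broken. The forecaster judged the breaking carbon-carbon bond to be strong, since it joins two trigonal carbons and was thought to be strengthened by conjugation. The forecaster also pictured a costly product side, because a cumulated product was thought to be a high-energy function and the conjugation of the acid group would be lost. From the poor orbital match and the costly products the forecaster concluded that the barrier should be very high. With products of high energy, the transition state was expected to look like the products and was classed as late. The forecaster expected C5-C6 to be strongly stretched at the saddle point. H4 was expected to have shifted largely from C4 toward C5, with a distance to C5 that would still exceed the final bond length.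

The energies are electronic energies at B3LYP-D3/TZVP in the gas phase, each side as the set optimised it, each molecule on its own: the energies and the saddle point come from the RGD1 data set, which assigned the saddle point to this reaction with a trained classifier and reports no path followed from it at a DFT level. Ours are the bond orders (Wiberg, IAO basis) and the IAO charges, at B3LYP-D3(BJ)/def2-SVP on the set's geometries.

The geometry comes first. For the new bond to hydrogen, the optimised saddle point has C5-H4 measuring 1.31 Å at the transition state. The forecast of 1.35 Å for C5-H4 was 0.04 Å too long, which counts as a hit. The hydrogen sits between two carbons, and C4-H4 at the transition state, 1.45 Å, is longer than C5-H4, 1.31 Å. The bond between the carboxyl carbon and the alkene carbon is the other one asked about, and the saddle point shows C5-C6 measuring 2.12 Å at the transition state. On this distance, the forecast of 2.25 Å for C5-C6 was 0.13 Å too long, which counts as a hit.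

The bond orders tell how far each bond has changed in this one picture. For the hydrogen's two partners, C5-H4 has made 56% of its change in bond order, and C4-H4 has made 60% of its change in bond order. At the transition state, C4-H4 and C5-H4 are about equally far along. For the carbon-carbon bond, C5-C6 has made 66% of its change in bond order at the transition state. Over the whole set, the three forming and breaking bonds have made 61% of their change in bond order on average. The rest of the six-atom ring shows a bond order of 1.38 for C4-C3, a bond order of 1.39 for C3-N1 and a bond order of 1.55 for C6-N1. The look of the transition state is the next item: the blind forecast that the transition state would be late holds: the saddle point is late.

The energies remain. The calculation gives a 37.1 kcal/mol reaction energy. For the way back there is a 34.0 kcal/mol reverse barrier above the separate products. In the forward direction the saddle point stands at a barrier of 71.1 kcal/mol above the reactant. As to its height, the blind forecast of 88.0 kcal/mol for the barrier was 16.9 kcal/mol too high.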